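First thought on seeing `[H]/[O+]=[C-:8]\C(=[NH2+])[N:2]([CH2-])[CH:4](C)C>>C=[N:2]/C(N)=[C:8](/O)[CH:4](C)C`: the reactant should be a charge-separated species that the step would discharge. Here is what the drawing gives. N2 carries three groups: a methylene end with a formal negative charge, the isopropyl group through C4, and the carbon that links it to C8. That linking carbon also has a doubly bonded nitrogen with two hydrogens and a formal positive charge. C8 has a formal negative charge and is doubly bonded to an oxygen with one hydrogen and a formal positive charge. C4 itself carries two methyl groups and one hydrogen. So the reactant holds four formal charges. In the product no formal charge is left. The methylene carbon is doubly bonded to N2, the linking carbon is doubly bonded to C8 and carries an amino group, and the oxygen is a hydroxyl group on C8. C4-N2 breaks and C4-C8 forms, so the isopropyl group moves from N2 to C8.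

The forecaster reasoned that removing all this charge separation should make the step strongly downhill. It argued that a secondary alkyl carbon would have trouble shifting, with a hydrogen or an acyl group expected to move at a lower cost. The forecaster thought a closed-shell suprafacial shift of an alkyl group should be intrinsically difficult. It pictured a nearly biradicaloid transition state with the isopropyl fragment almost detached. The secondary character of that fragment should help stabilise this structure, and the nitrogen and the enol oxygen on the two ends should help too. Both partial bonds were expected to be long at the transition state. The forecaster expected the breaking bond to nitrogen to be stretched beyond a normal single bond, with the forming bond to carbon somewhat longer. It reasoned that carbon-carbon bonding should develop later than nitrogen-carbon bonding is lost. The forecaster concluded that the energy released by neutralising the charges should keep the barrier from being prohibitive. It judged that the transition state should sit near the middle of the path.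

Now the calculation, beginning with the motion across the barrier. The calculation has a single imaginary frequency of 364i cm-1. The path runs in one stage. Of the stretching of the two forming and breaking bonds in the imaginary mode, C4-N2 makes up 68%.

Next the bonds, one at a time, beginning with the one that is lost. The nitrogen end of the shift has a C4-N2 distance of 1.51 Å at the reactant end of the path and a C4-N2 distance of 2.15 Å at the transition state. The forecast of 2.05 Å for C4-N2 is 0.10 Å shorter than the calculated value and counts as a hit.

Now the other bond. The carbon end of the shift has a C4-C8 distance of 1.50 Å at the product end of the path and a C4-C8 distance of 2.41 Å at the transition state. For this distance, the forecast of 2.25 Å for C4-C8 is 0.16 Å shorter than the calculated value.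

Charges and bond orders come next, and I want their definitions in these notes. Charges are IAO charges and bond orders are Wiberg bond orders in the IAO basis, at B3LYP-D3(BJ)/def2-SVP. At the nitrogen the calculation places 0.05 e on N2 at the reactant end of the path and -0.11 e on N2 at the transition state. The migrating carbon carries 0.03 e on C4 at the reactant end of the path and 0.07 e on C4 at the transition state. The receiving carbon carries -0.15 e on C8 at the reactant end of the path and -0.03 e on C8 at the transition state.

How far have the two bonds come? The optimised structure has a C4-C8 bond order of 0.36 and a C4-N2 bond order of 0.36. C4-C8 has made 36% of its change in bond order, and C4-N2 has made 61% of its change in bond order. The two forming and breaking bonds have made 49% of their change in bond order on average. At the transition state, C4-C8 is less advanced than C4-N2. As for position along the path, the blind forecast that the transition state would be central holds: the transition state is central.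

That leaves the energy of the step. Energies are given in electronic energy at ωB97M-V/def2-TZVP//B3LYP-D3(BJ)/def2-SVP in the gas phase, unless something else is named, and a barrier is counted from the minimum at the reactant end of the path. For the whole step the calculation gives a -64.2 kcal/mol reaction energy in electronic energy between the minima at the two ends of the path at ωB97M-V/def2-TZVP//B3LYP-D3(BJ)/def2-SVP in the gas phase. The climb comes out as a barrier of 40.9 kcal/mol in electronic energy above the minimum at the reactant end of the path at ωB97M-V/def2-TZVP//B3LYP-D3(BJ)/def2-SVP in the gas phase. The blind forecast of 28.0 kcal/mol for the barrier in electronic energy above the minimum at the reactant end of the path at ωB97M-V/def2-TZVP//B3LYP-D3(BJ)/def2-SVP in the gas phase lies 12.9 kcal/mol under the calculated value.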